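`N#Cc1cccc(/[C:7](=[CH:5]/[CH:1]=[CH2:2])[CH:6]=[CH2:9])c1>>N#Cc1cccc([C:7]2=[CH:6][CH2:9][CH2:2][CH:1]=[CH:5]2)c1`

`C1COC(/[C:7](=[CH:5]/[CH:1]=[CH2:2])[CH:6]=[CH2:9])O1>>C1COC([C:7]2=[CH:6][CH2:9][CH2:2][CH:1]=[CH:5]2)O1`

Read from left to right, both reactions drawn here are of one class: each is a 6 pi electrocyclic ring closure.

Both reactions share one chain of six carbon atoms, which runs C2, C1, C5, C7, C6, C9 in the 3-cyanophenyl member and in the 1,3-dioxolan-2-yl member alike. Each reactant is a conjugated triene whose ends are the methylene carbons C2 and C9. Across the C5-C7 double bond, C1 and C6 stand cis as drawn. The bond C2-C9 forms and closes the ring; no bond breaks. C2-C1 drops to a single bond, as do C5-C7 and C6-C9, and C1-C5 and C7-C6 each rise to a double bond. The group that varies sits on C7, an inner atom of the triene. C7 takes no part in the new bond: it stands two bonds from C9 and three bonds from C2, and both of its chain bonds, C5-C7 and C7-C6, change between single and double. The 3-cyanophenyl member carries there a benzene ring with a cyano group meta to the point of attachment. The 1,3-dioxolan-2-yl member carries a five-membered ring of three carbon and two oxygen atoms, attached through the carbon between the two oxygens. The product of each member is a six-membered carbon ring with two conjugated double bonds. C2 and C9 become its two adjacent methylene carbons, and the varied group remains on C7.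

The zero of both barriers is the reactant at its lowest located minimum; at 1.0 kcal/mol or less a gap counts as too close to call; one set of geometries, from the gas phase, serves both media; the kind of energy and the level stay the same throughout: electronic energy, at B3LYP-D3(BJ)/def2-SVP.

The 3-cyanophenyl member comes to a barrier of 26.6 kcal/mol in the gas phase, the 1,3-dioxolan-2-yl member to one of 27.8 kcal/mol, a gap of 1.2 kcal/mol with the 3-cyanophenyl member as the lower.

In a conductor-like polarizable continuum model of toluene one finds a barrier of 26.6 kcal/mol for the 3-cyanophenyl member and of 27.7 kcal/mol for the 1,3-dioxolan-2-yl member; between the two lies a gap of 1.1 kcal/mol, the 3-cyanophenyl member being the lower.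

The barriers move by 0.0 kcal/mol for the 3-cyanophenyl member and by -0.1 kcal/mol for the 1,3-dioxolan-2-yl member between the gas phase and the conductor-like model of toluene; with its sign, as the 1,3-dioxolan-2-yl member's barrier less the 3-cyanophenyl member's, the gap reads +1.2 kcal/mol and then +1.1 kcal/mol: a move of 0.1 kcal/mol.

Across 108 counted pairs of 88 reactions in this class, barriers move by 0.1 kcal/mol in the median, gaps by 0.1 kcal/mol, each taken without its sign; in eight of ten pairs the gap moves by 0.3 kcal/mol at most; counted over the 74 pairs whose gap is called in the gas phase: the same order in the conductor-like model of toluene in 70, the other order in none, too close to call in 4; the count holds this pair too.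

With a further pair of the class in view, the gap in the gas phase carries over to the conductor-like model of toluene as it is, within 0.3 kcal/mol in eight cases of ten; a single barrier moves no further here than a gap: 0.1 kcal/mol in the median against 0.1 kcal/mol; the 0.3 kcal/mol comes from the spread of the gaps' moves and holds nothing of the error of the continuum model.

For this pair the gap's move is 0.1 kcal/mol: within the 0.3 kcal/mol of eight in ten; the pair's order holds: the 3-cyanophenyl member has the lower barrier in the gas phase and in the conductor-like model of toluene.

How often such an estimate holds was counted on some computed cases of the class; for further cases it may hold less often.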